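Here is our step on the board: `Clc1ccc2c(-n3cc([CH:1]=[O:8])nn3)ccnc2c1.[FeH2:3]<-1<-2(<-[P:7](C(C)C)(C(C)C)CC[NH:6]1CC[P]2(C(C)C)C(C)C)<-[C-]#[O+]>>[FeH+:3]<-1<-2(<-[C-]#[O+])<-[P](C(C)C)(C(C)C)CC[NH:6]2CC[P:7]1(C(C)C)C(C)C.Clc1ccc2c(-n3cc([CH2:1][O-:8])nn3)ccnc2c1`. We start at the chlorine on the quinoline and walk along its fused rings to the carbon that carries the triazole through a ring nitrogen. The triazole in turn carries the aldehyde, where C1 is bonded to O8. Then we cross to the second molecule and arrive at Fe3, which holds H3a and H3b, with N6 bearing H6 in its ligand. The ligands on Fe3 at the start include carbon monoxide and an amine pincer with two diisopropylphosphino arms. As drawn, the step is a hydride transfer from iron to a carbonyl carbon, which gives an ion pair. In the drawing C1-H3b forms, and Fe3-H3b breaks. Both energies and geometries are those of OrbMol v2 (a neural network potential). Do the aldehyde and the iron complex sit apart at the start? At the start the two molecules form a single complex. Which spin state do we assign? The complex was taken as a singlet throughout. What can we say about distances at the start and the end? No bond lengths are given for the start and the end, as too few were checked. How far has H3b travelled at the saddle point? Fe3-H3b is 1.65 Å at the transition state, and at the transition state C1-H3b measures 1.68 Å. What are H6 and O8 doing at that moment? N6-H6 is 1.03 Å in the transition state, and O8···H6 measures 1.87 Å at the saddle. At the transition state O8-C1 measures 1.25 Å. Around the metal, we note the remaining contacts. Fe3-N6 is 2.07 Å in the transition state, and at the transition state Fe3-P7 is 2.21 Å. At the transition state Fe3-H3a reads 1.55 Å. What becomes of H3b and the ions at the end? It is not drawn, but at the end H3b is still held by Fe3 as well. At the end H6 is still on N6 and holds O8, and the two ions lie together as a pair. Now we turn to the energies. OrbMol v2 imitates ωB97M-V/def2-TZVPD, and a small network taught at this level on similar steps corrected its electronic energies. Zero-point energy is not part of the electronic energies, while a hydrogen moves in this step. The scale is gas-phase electronic energy, from the first minimum. We read a 2.7 kcal/mol barrier. The start is one located arrangement of the partners, in one conformer, which need not be the lowest. The profile also carries a barrier of 7.2 kcal/mol for the way back. The end lies 4.5 kcal/mol below the start. In one direction, forward or back, the barrier is near the error of the method.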